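`CC[N:4]=[N+:2]=[N-:3].N#CC[CH:8]=[CH2:1]`

What barrier and what reaction energy does this step have at each of four levels of theory, when the structures all come from a single level?

The ring in which the bonds change holds five reacting atoms at the saddle point, N4, N2, N3, C8 and C1, in the reaction `CC[N:4]=[N+:2]=[N-:3].N#CC[CH:8]=[CH2:1]>>CC[N:4]1[N:2]=[N:3][C@H:8](CC#N)[CH2:1]1`. On the azide side, N4 carries the ethyl group, N2 is the central nitrogen, bonded to both N4 and N3, and N3 is the terminal nitrogen. On the alkene side, C1 is the methylene end and C8 carries the chain that ends in the cyano group. Two bonds form, N4-C1 and N3-C8. N4-N2 drops to a single bond, and C1-C8 drops to a single bond. In the drawn product, N2 and N3 are joined by a double bond, and the ethyl group and the cyano-bearing chain stand outside the ring.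

The step drawn here, read from left to right, is a 1,3-dipolar cycloaddition of an azide to an alkene.

The saddle point and the minima on both sides were optimised at B3LYP-D3(BJ)/def2-SVP, and every other level here is a single point on those structures. Three questions are open. How high is the barrier at the level of the optimisation? What energy separates the two sides of the step? How far does the barrier shift at each of the other levels?

Unless something else is named, an energy here is an electronic energy at B3LYP-D3(BJ)/def2-SVP in the gas phase and a barrier is counted from the separated molecules. For this cycloaddition step the calculation gives a barrier that comes to 10.5 kcal/mol in electronic energy above the separated molecules at B3LYP-D3(BJ)/def2-SVP in the gas phase. The whole step comes with a reaction energy that comes to -29.9 kcal/mol in electronic energy between the separate, relaxed molecules of the two sides at B3LYP-D3(BJ)/def2-SVP in the gas phase.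

The next level keeps the functional and changes the basis set. It yields a barrier that comes to 9.7 kcal/mol in electronic energy above the separated molecules at B3LYP-D3(BJ)/6-31G(d)//B3LYP-D3(BJ)/def2-SVP in the gas phase. For the two sides of the step it yields a reaction energy that comes to -31.6 kcal/mol in electronic energy between the separate, relaxed molecules of the two sides at B3LYP-D3(BJ)/6-31G(d)//B3LYP-D3(BJ)/def2-SVP in the gas phase. From B3LYP-D3(BJ)/def2-SVP to B3LYP-D3(BJ)/6-31G(d)//B3LYP-D3(BJ)/def2-SVP the barrier, counted from the separated molecules, moves by 0.8 kcal/mol: the two values count as about the same; both barriers are in electronic energy in the gas phase.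

The two remaining levels change functional and basis set alike. One of them yields a barrier that comes to 16.0 kcal/mol in electronic energy above the separated molecules at M06-2X/6-311+G(d,p)//B3LYP-D3(BJ)/def2-SVP in the gas phase. The two sides of the step stand at a reaction energy that comes to -32.5 kcal/mol in electronic energy between the separate, relaxed molecules of the two sides at M06-2X/6-311+G(d,p)//B3LYP-D3(BJ)/def2-SVP in the gas phase. From B3LYP-D3(BJ)/def2-SVP to M06-2X/6-311+G(d,p)//B3LYP-D3(BJ)/def2-SVP the barrier, counted from the separated molecules, rises by 5.5 kcal/mol; both barriers are in electronic energy in the gas phase.

The other one yields a barrier that comes to 17.2 kcal/mol in electronic energy above the separated molecules at ωB97M-V/def2-TZVP//B3LYP-D3(BJ)/def2-SVP in the gas phase. Its figure for the two sides of the step is a reaction energy that comes to -31.7 kcal/mol in electronic energy between the separate, relaxed molecules of the two sides at ωB97M-V/def2-TZVP//B3LYP-D3(BJ)/def2-SVP in the gas phase. From B3LYP-D3(BJ)/def2-SVP to ωB97M-V/def2-TZVP//B3LYP-D3(BJ)/def2-SVP the barrier, counted from the separated molecules, rises by 6.7 kcal/mol; both barriers are in electronic energy in the gas phase.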